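`C[C:4](C)=[N+:8](C1CC1)[B-:9](F)(F)[CH2:5][CH:6]=[CH2:3]>>C[C:4](C)([CH2:3][CH:6]=[CH2:5])[N:8](C1CC1)[B:9](F)F`

`C[N+:8]([B-:9](F)(F)[CH2:5][CH:6]=[CH2:3])=[C:4](C)C>>C[N:8]([B:9](F)F)[C:4](C)(C)[CH2:3][CH:6]=[CH2:5]`

The two reactions shown share their class: either one, taken from left to right as drawn, is a transfer of the allyl group from boron to the imine carbon within the adduct of an allylborane with an imine, over a ring of six, giving an aminoborane.

The single change between the two structures is the group on N8: a cyclopropyl ring in the cyclopropyl member, a methyl group in the methyl member. The left-hand side of each reaction is one molecule with a formal positive charge on N8 and a formal negative charge on B9. There, N8 is double-bonded to C4, which carries two methyl groups, and single-bonded to B9, which carries two fluorine atoms and an allyl chain attached through C5. The chain's double bond lies between C6 and C3. The right-hand side of each reaction is one neutral molecule, in which N8 and B9 have lost their formal charges. For both members, C3-C4 is the new bond and C5-B9 is lost. C3-C6 drops to a single bond, C6-C5 rises to a double bond, and N8-C4 drops to a single bond. The allyl chain therefore stands on C4 through C3, with C5 as its free end. On both sides of each reaction, the varied group is attached directly to N8, an atom whose bonds change, and N8 lies between C4 and B9.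

Neither the kind of energy nor the level changes: each number is an electronic reaction energy at B3LYP-D3(BJ)/def2-SVP; the structures of reactants and products were optimised once, in the gas phase, and both media use them; for both members the reaction energy is taken between the reactant and the product, each at its lowest located minimum, right-hand side less left-hand side; lower means further towards the negative; at 1.0 kcal/mol or less apart, two reaction energies are too close to call.

Taken in the gas phase, the reaction energy is -15.5 kcal/mol in the cyclopropyl member's case and -13.4 kcal/mol in the methyl member's, so that the cyclopropyl member lies 2.1 kcal/mol lower.

In a conductor-like polarizable continuum model of toluene, -12.0 kcal/mol is computed as the reaction energy of the cyclopropyl member, -9.8 kcal/mol as that of the methyl member: a difference of 2.2 kcal/mol, and the cyclopropyl member lies lower.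

Subtracting the cyclopropyl member's reaction energy from the methyl member's gives the energy of a formal exchange: the methyl member's reaction forwards, the cyclopropyl member's backwards.

Putting the conductor-like model of toluene in place of the gas phase shifts the cyclopropyl member's reaction energy by +3.5 kcal/mol and the methyl member's by +3.6 kcal/mol: the difference goes from +2.1 kcal/mol to +2.2 kcal/mol, a change of 0.1 kcal/mol.

In this class, where 182 pairs of 134 reactions are counted, the median shift of a reaction energy is 3.0 kcal/mol in size, the median change of a difference 0.3 kcal/mol; eight in ten differences change by 0.6 kcal/mol or less; of 102 pairs with a lower member in the gas phase, that member is still the lower in the conductor-like model of toluene in 95, the other one in none, and the call is too close in 7; the pairs counted for the class include this pair.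

On a further pair from this class, estimate the difference in the conductor-like model of toluene by the one in the gas phase; eight times out of ten the two lie within 0.6 kcal/mol; of the 102 ranked pairs the ranking survives in 95; a difference changes by 0.3 kcal/mol in the median, a reaction energy on its own shifts by 3.0 kcal/mol: at least twice as much; what is measured is the change of medium, not the error of the continuum model.

Carried over unchanged, this pair's difference would be off by 0.1 kcal/mol, within the 0.6 kcal/mol allowed; and the cyclopropyl member keeps the lower reaction energy from the gas phase to the conductor-like model of toluene.

How often such an estimate holds was counted on some computed cases of the class; for further cases it may hold less often.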